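I start with what is drawn. The reactant `[CH2:4]=[CH:7][CH2:12][O:9][c:5]1[cH:11]c[cH:1][cH:10][c:8]1COC` is a benzene ring with an allyl ether on C5 through O9. The neighbouring ring carbon C8 carries a methoxymethyl group. The allyl chain runs O9, C12, C7, C4. The product `[CH2:12]=[CH:7][CH2:4][C@:8]1(COC)[CH:10]=[CH:1]C=[CH:11][C:5]1=[O:9]` has the allyl group on C8 and a ketone at C5.

I commit to the bond changes. C8-C4 forms. O9-C12 breaks. C5-O9 rises to a double bond. C12-C7 rises to a double bond, and C7-C4 drops to a single bond. C8 ends up with four carbon neighbours, so it keeps no hydrogen to give away. At the transition state six of the labelled atoms form a ring, and its shape is a boat.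

What would one expect from the structures alone? The forecaster reasoned that a boat should cost more than a chair. It thought the methoxymethyl group on C8 would add a further penalty at the forming quaternary centre. It guessed that the ether oxygen of that group might give back a weak stabilising contact with the allyl end. For the reaction energy, the forecaster argued that the new carbonyl and the new carbon-carbon bond would be largely offset by the loss of the benzene ring's stabilisation. It expected the product to sit roughly level with the reactant, slightly above it.

Now I need an energy, and a convention: what follows is electronic energy at ωB97M-V/def2-TZVP on geometries from B3LYP-D3(BJ)/def2-SVP in the gas phase wherever nothing else is named, with each barrier counted from the reactant at its lowest located minimum. For this saddle point the calculation gives a barrier of 45.1 kcal/mol in electronic energy above the reactant at its lowest located minimum at ωB97M-V/def2-TZVP//B3LYP-D3(BJ)/def2-SVP in the gas phase. The blind forecast of 38.0 kcal/mol for the barrier in electronic energy above the reactant at its lowest located minimum at ωB97M-V/def2-TZVP//B3LYP-D3(BJ)/def2-SVP in the gas phase was 7.1 kcal/mol too low. On the two ends of the step, the blind forecast of 1.0 kcal/mol for the reaction energy in electronic energy between the separate, relaxed molecules of the two sides at ωB97M-V/def2-TZVP//B3LYP-D3(BJ)/def2-SVP in the gas phase was 8.0 kcal/mol too low.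

Next I change the kind of energy, one term at a time. With zero-point energy I get a barrier of 43.6 kcal/mol in electronic energy with zero-point energy above the reactant at its lowest located minimum at ωB97M-V/def2-TZVP//B3LYP-D3(BJ)/def2-SVP in the gas phase. The enthalpy of activation is the enthalpy of the saddle point minus that of the reactant, thermal terms included. Here it comes out as a barrier of 43.3 kcal/mol in enthalpy above the reactant at its lowest located minimum at ωB97M-V/def2-TZVP//B3LYP-D3(BJ)/def2-SVP in the gas phase. The harmonic free energy yields a barrier of 44.8 kcal/mol in free energy (harmonic, 1 atm) above the reactant at its lowest located minimum at ωB97M-V/def2-TZVP//B3LYP-D3(BJ)/def2-SVP in the gas phase. Treating the low modes differently leaves a barrier of 44.3 kcal/mol in free energy (low modes after Grimme, 1 atm) above the reactant at its lowest located minimum at ωB97M-V/def2-TZVP//B3LYP-D3(BJ)/def2-SVP in the gas phase. With the other standard state I find a barrier of 44.8 kcal/mol in free energy (harmonic, 1 M) above the reactant at its lowest located minimum at ωB97M-V/def2-TZVP//B3LYP-D3(BJ)/def2-SVP in the gas phase.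

Then the level, on the same geometries: with the saddle point and the minima on both sides kept as optimised at B3LYP-D3(BJ)/def2-SVP, the barrier in electronic energy above the reactant at its lowest located minimum in the gas phase comes to 38.0 kcal/mol at B3LYP-D3(BJ)/def2-SVP, 35.8 kcal/mol at B3LYP-D3(BJ)/def2-TZVP, 47.1 kcal/mol at M06-2X/6-31G(d) and 45.1 kcal/mol at ωB97M-V/def2-TZVP. One shift: set against B3LYP-D3(BJ)/def2-SVP, B3LYP-D3(BJ)/def2-TZVP//B3LYP-D3(BJ)/def2-SVP lowers the barrier, counted from the reactant at its lowest located minimum, by 2.2 kcal/mol, both in electronic energy in the gas phase. Another: set against B3LYP-D3(BJ)/def2-SVP, M06-2X/6-31G(d)//B3LYP-D3(BJ)/def2-SVP raises the barrier, counted from the reactant at its lowest located minimum, by 9.0 kcal/mol, both in electronic energy in the gas phase.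

The media remain. For acetonitrile, going from the gas phase to a conductor-like polarizable continuum model of acetonitrile at B3LYP-D3(BJ)/def2-SVP, in electronic energy, lowers the barrier, counted from the reactant at its lowest located minimum, by 2.1 kcal/mol. In its second model, going from the gas phase to the SMD (solvation model based on density) continuum model of acetonitrile at B3LYP-D3(BJ)/def2-SVP, in electronic energy, moves the barrier, counted from the reactant at its lowest located minimum, by 1.0 kcal/mol, which counts as about the same. For toluene, going from the gas phase to a conductor-like polarizable continuum model of toluene at B3LYP-D3(BJ)/def2-SVP, in electronic energy, lowers the barrier, counted from the reactant at its lowest located minimum, by 1.2 kcal/mol. And finally, going from the gas phase to the SMD (solvation model based on density) continuum model of toluene at B3LYP-D3(BJ)/def2-SVP, in electronic energy, moves the barrier, counted from the reactant at its lowest located minimum, by 0.3 kcal/mol, which counts as about the same.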